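What can be read off before anything is computed? Start with the drawing: `CC[C:2](C)=[N+:8]=[N-:7]` and `C1COC(C[C:3]#[CH:5])O1`. In the first molecule C2 carries an ethyl group and a methyl group. C2 is double-bonded to N8, and N7 stands at the end of the chain, joined through N8. In the second molecule a triple bond joins C3 and C5. C5 carries only hydrogen. C3 carries a methylene group, and that methylene leads to a five-membered acetal ring with two oxygens.

The two ends of one molecule must meet the two ends of the other, so there are two ways to pair them. What has to be known next is which pairing goes by which name. On the path called substituted carbon at nitrogen, C2-C5 forms and N7-C3 forms, giving `CC[C@@:2]1(C)[CH:5]=[C:3](CC2OCCO2)[N:7]=[N:8]1`. On the path called substituted carbon at carbon, C2-C3 forms and N7-C5 forms, giving `CC[C@@:2]1(C)[N:8]=[N:7][CH:5]=[C:3]1CC1OCCO1`. Each product holds a five-membered ring with N7 and N8 side by side and with C2 as the ring carbon that carries the ethyl and methyl groups. C2-N8 drops to a single bond and C3-C5 drops to a double bond on either path.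

Which pairing should have the lower barrier, judging from the drawing alone? The forecaster reasoned that C2 would be the nucleophilic end of the diazo unit and that N7 would be its electrophilic end. It reasoned that the alkyl substituent on C3 would push electron density toward C5, and mistakenly took this to make C5 the better site for attack by C2, though extra electron density in itself makes a carbon a poorer target for a nucleophile. The forecaster argued that bonding C2 to C3 would put two substituted centres into one forming bond and would raise the barrier. The forecaster expected that the substituted carbon at nitrogen path would have the lower barrier.

The setting, unless another is named: electronic energy, ωB97M-V/def2-TZVP//B3LYP-D3(BJ)/def2-SVP, the gas phase, with a barrier measured from the separated molecules. On the barriers of the two paths, the blind forecast that the substituted carbon at nitrogen path would have the lower barrier does not hold: the barrier in electronic energy above the separated molecules at ωB97M-V/def2-TZVP//B3LYP-D3(BJ)/def2-SVP in the gas phase on the substituted carbon at nitrogen path, 11.6 kcal/mol, and that on the substituted carbon at carbon path, 11.9 kcal/mol, are about the same.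

How wide is the gap, stated on its own? The barrier in electronic energy above the separated molecules at ωB97M-V/def2-TZVP//B3LYP-D3(BJ)/def2-SVP in the gas phase of the substituted carbon at carbon path and that of the substituted carbon at nitrogen path lie 0.3 kcal/mol apart, which counts as about the same. The substituted carbon at nitrogen path and the substituted carbon at carbon path lie too close to name a winner.

Two barriers leave the transition states themselves unexamined. What do they look like? On each path the reacting atoms form a ring of five atoms at the transition state. How far has each path come by then? To ask this at all, two terms need fixing: by bond order is meant the Wiberg bond order in the IAO basis, by charge the IAO charge, at B3LYP-D3(BJ)/def2-SVP. With those terms in hand, the transition state is early in both paths. Measured the same way, the two paths are about the same in the mean share of their change in bond order that the two forming bonds have made, the charge on C2 and the charge on N7, all at the transition state.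

How evenly do the two new bonds grow on each path? The synchronicity at the transition state of the substituted carbon at nitrogen path, 0.85, is smaller than that at the transition state of the substituted carbon at carbon path, 0.92.

And the two alkyne carbons, which trade partners between the paths? The calculation has a charge of -0.26 e on C5 at the transition state of the substituted carbon at nitrogen path beside a charge of -0.06 e on C3. The other path shows a charge of -0.25 e on C5 at the transition state of the substituted carbon at carbon path beside a charge of -0.08 e on C3.

What of the far end of each path, the products against the starting molecules? The reaction energy in electronic energy between the separate, relaxed molecules of the two sides at ωB97M-V/def2-TZVP//B3LYP-D3(BJ)/def2-SVP in the gas phase on the substituted carbon at nitrogen path, -60.2 kcal/mol, is higher than that on the substituted carbon at carbon path, -61.4 kcal/mol.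

One more question: how much do the two barriers hang on the method? The barrier in electronic energy above the separated molecules at B3LYP-D3(BJ)/def2-SVP in the gas phase on the substituted carbon at nitrogen path, 7.9 kcal/mol, and that on the substituted carbon at carbon path, 8.3 kcal/mol, are about the same.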